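`[H]/N=[CH:6]\[N:2](C)[CH2:9][NH:3]O`

As drawn, a methyl group sits on N2, a hydroxy group and one hydrogen sit on N3, and the methylene carbon C9 stands between those two nitrogens: `[H]/N=[CH:6]\[N:2](C)[CH2:9][NH:3]O>>C[N:2]=[CH2:9].[H]/N=[CH:6]\[NH:3]O`. In this step, as in every member of its class, a carbon-nitrogen bond forms, two carbon-nitrogen bonds break and a carbon-nitrogen single bond becomes a double bond; the members are steps that start from one molecule, all from a public data set and recomputed here. In the steps of one class the same bonds change and the same ones share an atom; the members have at most 10 non-hydrogen atoms. The reactant `[H]/N=[CH:6]\[N:2](C)[CH2:9][NH:3]O` is an open chain with an amidine at one end and a hydroxylamine nitrogen at the other. The amidine carbon C6 bears one hydrogen and a double bond to an unlabelled nitrogen, and a single bond ties it to N2. N2 has three carbon neighbours and no hydrogen, while N3 has C9 as its one carbon neighbour. In this step the bond N3-C6 forms, N2-C6 breaks, C9-N3 breaks, and C9-N2 rises to a double bond. At the saddle point the reacting atoms N2, C6, N3 and C9 form a ring of four atoms. One molecule gives two. The imine `[CH2:9]=[N:2]C` has a new double bond between N2 and C9, and C9 bears its two hydrogens at the end of that bond. The second product `[H]/N=[CH:6]\[NH:3]O` is again an amidine, and its carbon C6 is now bound to N3, which has lost C9. The geometries come from B3LYP-D3(BJ)/def2-SVP; the barriers, electronic energies in the gas phase, count from the minimum at the reactant end of the path. Between M06-2X/def2-TZVP and ωB97M-V/def2-TZVP this step's barrier moves by -0.7 kcal/mol: from 75.0 kcal/mol to 74.3 kcal/mol. The class's own record, 162 steps computed alike: a median move of -1.2 kcal/mol, eight of ten from -1.9 kcal/mol to -0.5 kcal/mol: this step lies inside that span. For a next step computed alike expect the barrier at ωB97M-V/def2-TZVP within 0.7 kcal/mol of its barrier at M06-2X/def2-TZVP plus the class's median: the sum lay that near in eight of ten or more of the steps counted. This step's own barriers, 75.0 kcal/mol at M06-2X/def2-TZVP and 74.3 kcal/mol at ωB97M-V/def2-TZVP, differ by 0.7 kcal/mol; adding the median gives 73.8 kcal/mol and leaves 0.5 kcal/mol: within the allowance. This step is one of the 162 steps counted.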